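The nitrone `c1ccc([N+:2](=[CH2:7])[O-:3])cc1` has a phenyl ring on N2, O3 bonded to the same nitrogen, and a bare methylene group at C7. In the alkyne `c1coc([C:1]#[CH:8])c1` a furyl ring sits on C1, and C8 carries only a hydrogen. The ends of the nitrone open to new bonds are C7 and O3; those of the alkyne are C1 and C8.

Two pairings are possible. On the substituted carbon at oxygen path, `c1ccc([N+:2](=[CH2:7])[O-:3])cc1.c1coc([C:1]#[CH:8])c1>>c1ccc([N:2]2[CH2:7][CH:8]=[C:1](c3ccco3)[O:3]2)cc1`, C7-C8 and O3-C1 form. On the substituted carbon at carbon path, `c1ccc([N+:2](=[CH2:7])[O-:3])cc1.c1coc([C:1]#[CH:8])c1>>c1ccc([N:2]2[CH2:7][C:1](c3ccco3)=[CH:8][O:3]2)cc1`, C7-C1 and O3-C8 form. Either product holds a ring of five atoms, with N2 bonded to both O3 and C7. The furyl ring stays on C1, and C1 is bonded to O3 in one product and to C7 in the other. On both paths C7-N2 drops to a single bond and C1-C8 drops to a double bond.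

The forecaster reasoned that the furyl ring would act as a conjugating donor and raise the occupied pi level of the alkyne. It reasoned that this orbital would have its larger coefficient on C8. The forecaster expected that C7 would be the electrophilic end of the nitrone and O3 its nucleophilic end. The forecaster thought that the natural pairing would be C7 with C8 and O3 with C1. It thought that the furyl ring could support a partial charge at C1 during ring closure. The forecaster assumed that the bare methylene at C7 would leave electronic effects to decide. The forecaster expected that the substituted carbon at oxygen path would have the lower barrier. It reasoned that the small nitrone and the moderately polarized alkyne would limit the gap between the two barriers.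

What follows is electronic energy at ωB97M-V/def2-TZVP on geometries from B3LYP-D3(BJ)/def2-SVP in the gas phase, with each barrier counted from the separated molecules, wherever nothing else is named. For the two barriers, the blind forecast that the substituted carbon at oxygen path would have the lower barrier does not hold: the barrier in electronic energy above the separated molecules at ωB97M-V/def2-TZVP//B3LYP-D3(BJ)/def2-SVP in the gas phase on the substituted carbon at oxygen path, 9.3 kcal/mol, is higher than that on the substituted carbon at carbon path, 8.1 kcal/mol. As for the size of the separation, the blind forecast of 2.0 kcal/mol for the gap by which the substituted carbon at oxygen path would lie below the other, both barriers taken in electronic energy above the separated molecules at ωB97M-V/def2-TZVP//B3LYP-D3(BJ)/def2-SVP in the gas phase, came out 3.2 kcal/mol too large.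

The next question is how the two transition states are built. At each of them the reacting atoms form a ring of five atoms. Bond orders are Wiberg bond orders in the IAO basis, at B3LYP-D3(BJ)/def2-SVP. Start with the pairing of C7 with C8 and O3 with C1: C7-C8 has covered 34% of the way to its product bond order at the transition state of the substituted carbon at oxygen path, and O3-C1 has covered 18% of the way to its product bond order. The two forming bonds have made 26% of their change in bond order on average. The other pairing joins C7 to C1 and O3 to C8: C7-C1 has covered 29% of the way to its product bond order at the transition state of the substituted carbon at carbon path, and O3-C8 has covered 28% of the way to its product bond order. The two forming bonds have made 29% of their change in bond order on average.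

The two paths can now be set against each other. The substituted carbon at carbon path is favoured over the substituted carbon at oxygen path, of the paths computed: the barrier in electronic energy above the separated molecules at ωB97M-V/def2-TZVP//B3LYP-D3(BJ)/def2-SVP in the gas phase of the substituted carbon at carbon path lies 1.2 kcal/mol below that of the substituted carbon at oxygen path. Some of the levels tried name the other path. Beside this stands a second comparison of the barriers: the barrier in electronic energy above the separated molecules at B3LYP-D3(BJ)/def2-SVP in the gas phase on the substituted carbon at oxygen path, 3.1 kcal/mol, and that on the substituted carbon at carbon path, 2.9 kcal/mol, are about the same.

How do the two transition states differ in their bonds? The mean share of their change in bond order that the two forming bonds have made at the transition state of the substituted carbon at oxygen path, 26%, and that at the transition state of the substituted carbon at carbon path, 29%, are about the same. The transition state is early in both paths. The balance within each pair of forming bonds is a separate question. At the transition state of the substituted carbon at oxygen path, C7-C8 is further along than O3-C1, whereas C7-C1 and O3-C8 are about equally far along at the transition state of the substituted carbon at carbon path. In a single number, the synchronicity at the transition state of the substituted carbon at oxygen path, 0.70, is smaller than that at the transition state of the substituted carbon at carbon path, 0.99. The two products complete the comparison: the reaction energy in electronic energy between the separate, relaxed molecules of the two sides at ωB97M-V/def2-TZVP//B3LYP-D3(BJ)/def2-SVP in the gas phase on the substituted carbon at oxygen path, -55.1 kcal/mol, and that on the substituted carbon at carbon path, -55.6 kcal/mol, are about the same.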